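`C/[N:1]=[C:9](\c1ccoc1)[O:2][c:5]1ccccc1`

A methyl group sits on N1, a furan ring on C9, and a phenyl ring on O2, bonded through its carbon C5. N1 and O2 are both attached to C9, N1 by a double bond and O2 by a single bond. As drawn, the reaction is `C/[N:1]=[C:9](\c1ccoc1)[O:2][c:5]1ccccc1>>C[N:1]([C:9](c1ccoc1)=[O:2])[c:5]1ccccc1`. As drawn, from left to right, this step is a Chapman rearrangement.

What does the starting molecule look like around these atoms? It is one neutral molecule. N1 has two neighbours, the methyl carbon and C9. Across the double bond between N1 and C9, the methyl group is drawn on the same side as the furan ring, with O2 on the opposite side.

What are the two rings? The furan ring has five ring atoms, four carbons and one oxygen, and it is joined to C9 through a ring carbon that has no bond to the ring oxygen. The phenyl ring has six carbons, and C5 is the one that bears O2.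

Does anything join or leave? Both sides of the reaction hold the same atoms, so the product is an isomer of the starting molecule.

Which bonds are exchanged? One bond breaks and one forms: C5-O2 breaks, and C5-N1 is the new bond. The phenyl ring thus changes its partner from O2 to N1, two atoms that share C9 as a neighbour.

What becomes of the bonds at C9? C9-N1 drops to a single bond, and O2-C9 rises to a double bond.

What does the product bear at these atoms? N1 now carries three groups: the methyl group, the phenyl ring and C9. O2 is bonded to C9 alone.

B3LYP-D3(BJ)/def2-SVP, gas phase, for energies, geometries and harmonic frequencies alike; in this class one molecule passes through the saddle point, and both barriers count from the reactant at its lowest located minimum. Vibrations keep half a quantum each even at absolute zero: the zero-point energy; its change on the way to the saddle point goes into the barrier. The barrier goes from 40.2 kcal/mol in electronic energy to 38.5 kcal/mol with zero-point energy: by -1.7 kcal/mol. 127 reactions of the class are counted: their median correction is -1.7 kcal/mol, and four of five run from -1.9 kcal/mol to -1.4 kcal/mol. What to try on a further reaction of the class: take off 1.7 kcal/mol, allow a margin of 0.3 kcal/mol; at least four cases in five stayed inside that. Here: 40.2 kcal/mol less 1.7 kcal/mol leaves 38.5 kcal/mol, against 38.5 kcal/mol computed: 0.0 kcal/mol apart, inside the margin.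

How often such an estimate holds was counted on some computed cases of the class; for further cases it may hold less often.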